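On seeing `CO` and `C=CC` side by side, the forecaster pictured a square exchange of bonds with no intermediate of any kind. The drawn reaction is `C[OH:1].C=[CH:4]C>>C=[C:4](C)[O:1]C.[H][H]`. The hydroxyl hydrogen H1 and the vinylic hydrogen H4 leave as a hydrogen molecule, while O1 attaches to C4, the carbon that also bears the methyl group. The reacting atoms O1, H1, H4 and C4 make a ring of four atoms at the transition state.

How high would such a crossing lie? The forecaster reasoned that the electrons have no allowed cyclic way around a ring of this kind. It expected a very costly crossing, beyond what ordinary polar additions would ask. The forecaster thought the methyl group on C4 and the lone pair on O1 would take something off that cost, but it judged both effects to be minor.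

Where along the path would the crossing sit? The forecaster assumed that strong bonds would be traded for a weaker set, so it expected an energy-consuming step. From this it inferred a late transition state, with the breaking bonds expected to be much stretched.

How long would the two breaking bonds be there? The forecaster expected C4-H4 to be the more stretched of the two. It reasoned that the hydrogen on oxygen should be the more acidic one and should transfer more readily, so it expected a lesser stretch for O1-H1.

Now to the calculation, beginning with names. In what comes next, partner A is `C=[CH:4]C`, which bears C4 and H4, and partner B is `C[OH:1]`, which bears O1 and H1.

The geometry is the first thing to settle. The carbon-hydrogen bond starts with C4-H4 at 1.10 Å at the reactant end of the path, and the optimised saddle point has C4-H4 at 1.51 Å at the transition state. On this length, the forecast of 1.55 Å for C4-H4 is 0.04 Å longer than the calculated value and counts as a hit.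

The oxygen-hydrogen bond comes next. It begins with O1-H1 at 0.97 Å at the reactant end of the path and the saddle point shows O1-H1 at 1.13 Å at the transition state. The forecast of 1.35 Å for O1-H1 is 0.22 Å longer than the calculated value.

The two forming bonds complete the ring. The computed structure has H1-H4 at 1.19 Å and O1-C4 at 1.60 Å. The saddle point carries a single imaginary frequency of 1701i cm-1, and of the stretching of the four forming and breaking bonds in the imaginary mode, H1-H4 makes up 59%.

What does the crossing cost? A convention is needed before any energy is named: what follows is electronic energy at ωB97M-V/def2-TZVP on geometries from B3LYP-D3(BJ)/def2-SVP in the gas phase wherever nothing else is named, with each barrier counted from the separated molecules. The geometries' own method yields a barrier of 87.6 kcal/mol in electronic energy above the separated molecules at B3LYP-D3(BJ)/def2-SVP in the gas phase. Split between the partners, the electronic distortion energy of partner A at B3LYP-D3(BJ)/def2-SVP in the gas phase, 59.7 kcal/mol, is larger than that of partner B, 20.6 kcal/mol. On top of these stands an electronic interaction energy of 7.4 kcal/mol between the two distorted partners at the transition state at B3LYP-D3(BJ)/def2-SVP in the gas phase. The refined energy comes out as a barrier of 94.7 kcal/mol in electronic energy above the separated molecules at ωB97M-V/def2-TZVP//B3LYP-D3(BJ)/def2-SVP in the gas phase. Regarding the height, the blind forecast of 96.0 kcal/mol for the barrier in electronic energy above the separated molecules at ωB97M-V/def2-TZVP//B3LYP-D3(BJ)/def2-SVP in the gas phase lies 1.3 kcal/mol over the calculated value and counts as a hit.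

How far have the bonds come at the top? For this question, bond orders are Wiberg bond orders in the IAO basis and charges are IAO charges, at B3LYP-D3(BJ)/def2-SVP. Among the forming bonds, O1-C4 has made 66% of its change in bond order at the transition state, and H1-H4 has made 27% of its change in bond order. Among the breaking bonds, C4-H4 has made 54% of its change in bond order, and O1-H1 has made 42% of its change in bond order. Across the ring, on average the four forming and breaking bonds stand at 47% of their change in bond order. As for the place of the saddle point on the path, the blind forecast that the transition state would be late does not hold: this is a central transition state.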